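How high is the barrier to carrying one ring past the other about the single bond that joins them, when groups sit on the carbons beside that bond? Energies and coordinates rest on OrbMol v2 (a neural network potential). The first case is compound P, `[c:5]1([C:7]#N)c(s[c:2]([c:4]1-[c:1]1[c:10]([O:9]C)cc(c[cH:6]1)OC)C(=[O:8])O)SC(C)C`, in which C1 of a benzene ring is bonded to C4 of a thiophene ring. The second is compound Q, `[c:13]1([c:16]([O:14]C)ccc[cH:12]1)-[c:20]1[c:19](c(nc([cH:17]1)-c1ccccc1O)O)[C:18]#N`, in which C13 of a benzene ring is bonded to C20 of a pyridine ring. Each shows a turn around the bond that joins two aromatic rings, through the plane.

Around C4-C1 of compound P, C5 bears a cyano group, C2 bears an acyl carbon, C6 bears a hydrogen and C10 bears a methoxy group. Of the four atoms beside the axis of compound Q, C16 bears a methoxy group, C12 bears a hydrogen, C19 bears a cyano group and C17 bears a hydrogen. Three kinds of neighbour recur on both axes, a methoxy group, a cyano group and a hydrogen, and the fourth sets the pair apart: the acyl carbon on C2 of compound P stands where compound Q has the hydrogen on C17. These molecules differ in more than the groups next to the axis. Compound P also carries an isopropylthio group on the thiophene ring and a second methoxy group on the benzene carbon opposite C1, while compound Q carries a hydroxy group and a hydroxyphenyl ring on the carbons flanking the pyridine nitrogen.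

Take compound P first. Going through the plane brings C2 of compound P past C6 and C5 past C10. The twist about C4-C1 of compound P is about 55° in the first minimum, 3° in the transition structure and about 55° in the second minimum, and the dihedral angle C2-C4-C1-C10 of compound P measures 173° at the transition state. To read the contacts, note the labels: O8 is the doubly bonded oxygen of the acid group on C2, H6 sits on C6, C7 is the cyano carbon on C5, and O9 is the methoxy oxygen on C10. Where C2 of compound P passes C6, the nearest approach is O8···H6 at 2.06 Å, and where C5 of compound P passes C10, the nearest approach is C7···O9 at 2.39 Å. C4-C1 of compound P moves from 1.48 Å through 1.49 Å at the saddle to 1.48 Å. In the first minimum the angle C5-C4-C1 of compound P is 122°, at the transition state 128°, in the second minimum 122°.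

Compound Q makes the same kind of passage with other partners. Going through the plane brings C16 of compound Q past C17 and C12 past C19. The twist about C13-C20 of compound Q reads 0° in the transition state, against about 55° in the first minimum and about 55° in the second minimum, and the dihedral angle C16-C13-C20-C19 of compound Q measures 180° in the transition structure. Its labels read as follows: O14 is the methoxy oxygen on C16, H17 sits on C17, H12 sits on C12, and C18 is the cyano carbon on C19. Where C16 of compound Q passes C17, O14···H17 closes to 1.93 Å at the transition state, and where C12 of compound Q passes C19, H12···C18 closes to 2.07 Å in the transition structure. At the saddle point C13-C20 of compound Q comes to 1.50 Å; it is 1.48 Å in the first minimum and 1.48 Å in the second minimum. The angle C16-C13-C20 of compound Q is 121° in the first minimum, 125° in the transition state and 121° in the second minimum.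

The zero is the starting minimum, with gas-phase electronic energy. The calculation places a saddle point 17.4 kcal/mol above the start for compound P and a saddle point 9.0 kcal/mol above the start for compound Q. One starting conformer of each molecule was followed. The end minus the start of compound P comes to 0.1 kcal/mol, and the two count as level. End minus start of compound Q is 0.2 kcal/mol, too little to call one the lower. Each molecule has one located saddle point here, and more may exist. The same treatment was applied to both molecules. The potential mimics ωB97M-V in def2-TZVPD. On that common footing the two barriers can be set side by side. Compound P has the higher barrier, 8.4 kcal/mol above that of compound Q.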